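`C[N+:4](C)([O-:8])[CH2:3]/[CH:5]=[CH:1]/c1cccc(F)c1>>C[N:4](C)[O:8][C@@H:1](c1cccc(F)c1)[CH:5]=[CH2:3]`

`C[N+:4](C)([O-:8])[CH2:3]/[CH:5]=[CH:1]/c1ccc(Br)cc1>>C[N:4](C)[O:8][C@H:1](c1ccc(Br)cc1)[CH:5]=[CH2:3]`

The pair shown is made of two reactions of a single class: from left to right as drawn, a [2,3]-Meisenheimer rearrangement of an allylic amine oxide each time.

The 3-fluorophenyl member and the 4-bromophenyl member share one set of reacting atoms, O8, N4, C3, C5 and C1, and in each N4 bears two methyl groups on both sides of the arrow. On the left-hand side stands the amine oxide: N4 carries a formal positive charge and the attached O8 a formal negative charge, C3 is a methylene group bonded to N4, and a double bond drawn trans joins C5 to C1. On the right-hand side stands a molecule with no formal charges, in which O8 links N4 to C1, C1 is a stereocentre bearing one hydrogen, and C3 is the terminal methylene group of a vinyl group. In both reactions C1-O8 forms and C3-N4 breaks. C1-C5 drops to a single bond, and C5-C3 rises to a double bond. The one group changed is the aryl group, which sits directly on C1, an atom whose bonds change, on both sides. The halogen stands further off on that ring: fluorine on the meta carbon in the 3-fluorophenyl member, bromine on the para carbon in the 4-bromophenyl member, each counted from the ring carbon bonded to C1.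

For both members the reaction energy is taken between the reactant and the product, each at its lowest located minimum, right-hand side less left-hand side; gas phase and electronic energy are common to the four reaction energies; reactants and products keep the structures optimised at B3LYP-D3(BJ)/def2-SVP, at whichever level their energy is computed; reaction energies are ranked with their signs, the more negative being the lower, and not ranked at 1.0 kcal/mol or less apart.

The reaction energies at B3LYP-D3(BJ)/def2-SVP are -12.6 kcal/mol (the 3-fluorophenyl member) and -11.4 kcal/mol (the 4-bromophenyl member); the difference comes to 1.2 kcal/mol, and the lower value belongs to the 3-fluorophenyl member.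

Taken at ωB97M-V/def2-TZVP, the reaction energy is -11.4 kcal/mol in the 3-fluorophenyl member's case and -9.5 kcal/mol in the 4-bromophenyl member's: the 3-fluorophenyl member is lower in reaction energy by 1.9 kcal/mol.

Run the 4-bromophenyl member's reaction forwards and the 3-fluorophenyl member's backwards, on paper: the energy of that exchange is the 4-bromophenyl member's reaction energy less the 3-fluorophenyl member's.

As the level changes, the 3-fluorophenyl member's reaction energy shifts by +1.2 kcal/mol, the 4-bromophenyl member's by +1.9 kcal/mol; the difference was +1.2 kcal/mol and becomes +1.9 kcal/mol: a change of 0.7 kcal/mol.

The count for this class covers 40 pairs built from 31 reactions: 0.5 kcal/mol is the median size of a difference's change, 1.9 kcal/mol that of a reaction energy's shift; in eight pairs out of ten the change is 1.1 kcal/mol or less; a lower member can be named at B3LYP-D3(BJ)/def2-SVP in 22 pairs: at ωB97M-V/def2-TZVP the same member is lower in 18, the other in none, and the call is too close in 4; that count includes this pair.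

If the pair is a new one of this class, take the difference at ωB97M-V/def2-TZVP to be its value at B3LYP-D3(BJ)/def2-SVP: within 1.1 kcal/mol of that value eight times out of ten; of the 22 ranked pairs the ranking survives in 18; single reaction energies are shifted at least twice as much, 1.9 kcal/mol against 0.5 kcal/mol in the median; what is measured is the change of level, not the error of either level.

Held against that rule, this pair's difference changes by 0.7 kcal/mol, within the rule's 1.1 kcal/mol; at B3LYP-D3(BJ)/def2-SVP as at ωB97M-V/def2-TZVP, the lower reaction energy belongs to the 3-fluorophenyl member.

How often such an estimate holds was counted on some computed cases of the class; for further cases it may hold less often.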